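The question: by what path does `c1ccc([N-:3][N+:7]#[CH:4])cc1.C/[CH:8]=[CH:1]/C>>C[C@@H:8]1[CH:4]=[N:7][N:3](c2ccccc2)[C@H:1]1C` run, how high is its barrier, and where does its transition state lie?

Two bonds have to be made, C4-C8 and N3-C1. C4-C8 joins the carbon end of the chain C4-N7-N3 to C8 of the alkene, and N3-C1 joins the nitrogen end of that chain to C1. No bond is drawn as broken outright. Also drawn differently on the two sides are C4-N7, triple on the left and double on the right, and C8-C1, double on the left and single on the right.

The nitrile imine `[CH:4]#[N+:7][N-:3]c1ccccc1` carries a formal positive charge on N7 and a formal negative charge on N3, which also bears the phenyl group, and C4 bears one hydrogen. The alkene `C/[CH:8]=[CH:1]/C` has one methyl group on C8 and one on C1, drawn trans to each other. C8 and C1 each keep their methyl group and their hydrogen, and C4 keeps its hydrogen, so no hydrogen moves. The product `C[C@@H:8]1[CH:4]=[N:7][N:3](c2ccccc2)[C@H:1]1C` holds a ring of five atoms, C1, C8, C4, N7 and N3, and is drawn without formal charges. As drawn, from left to right, this step is a 1,3-dipolar cycloaddition of a nitrile imine to an alkene.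

Three things stay open: how high the barrier stands, where the transition state lies on the way, and what energy separates the two ends of the path. What follows is electronic energy at B3LYP-D3(BJ)/def2-SVP in the gas phase, with each barrier counted from the complex of the two partners, wherever nothing else is named. Charges are IAO charges and bond orders are Wiberg bond orders in the IAO basis.

How high is the barrier? The calculation gives a barrier that comes to 10.3 kcal/mol above the complex of the two partners, in electronic energy at B3LYP-D3(BJ)/def2-SVP in the gas phase. Beside it stands a barrier that comes to 13.0 kcal/mol above the complex of the two partners, in electronic energy at ωB97M-V/def2-TZVP//B3LYP-D3(BJ)/def2-SVP in the gas phase.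

Where on the path does the transition state lie? The transition state is reached at 26% of the stretch of the path in which the bonds change. And how far have the bond changes come there? Judged by how far the bond changes have come at the transition state, 22% on average (under 40% early, over 60% late), the transition state is early; the per cent of the stretch says where it lies on the way, which is another measure. The path has a single stage.

The pairs to watch along the way are C4 with C8 and N3 with C1: once 49% of the stretch of the path in which the bonds change lies behind, the electronic energy at B3LYP-D3(BJ)/def2-SVP in the gas phase has come to 1.0 kcal/mol above the complex of the two partners; C4-C8 measures 1.89 Å (bond order 0.67), N3-C1 measures 2.34 Å (0.41). N7 stands between C4 and N3 and takes no new partner. Next come the same two pairs of atoms: once 97% of that stretch lies behind, the energy has come to -38.8 kcal/mol; C4-C8 measures 1.52 Å (bond order 0.98), N3-C1 measures 1.70 Å (0.85).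

At 97% of that stretch the path is not yet at its end: the energy there lies 18.9 kcal/mol above the minimum at the product end of the path. The step comes out with a reaction energy of -57.7 kcal/mol between the minima at the two ends of the path, in electronic energy at B3LYP-D3(BJ)/def2-SVP in the gas phase.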